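How does `C=C[N:5]=[N+:1]=[N-:2].Clc1cccc([C:8]#[CH:4])c1>>C=C[n:5]1[n:1][n:2][cH:4][c:8]1-c1cccc(Cl)c1` proceed, bond by bond?

Two bonds have to form, N5-C8 and N2-C4. As drawn, from left to right, this step is a 1,3-dipolar cycloaddition of an azide to an alkyne. Partner A is `C=C[N:5]=[N+:1]=[N-:2]`, which bears N1, N2 and N5, and partner B is `[CH:4]#[C:8]c1cccc(Cl)c1`, which bears C4 and C8. The vinyl group sits on N5, the benzene ring bearing chlorine sits on C8, and C4 carries a hydrogen. In partner A, N1 stands between N5 and N2, so N5 and N2 are the two ends of the chain. In partner B, C8 and C4 share a triple bond. Nothing on the drawing has to break. The product holds a five-membered ring of three nitrogens and two carbons.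

Three questions are open. Does the path pass through an intermediate? How close have the reacting atoms come at the saddle point? And what does the climb cost?

As for the shape, the path runs in one stage. The saddle point shows lengths of 2.26 Å for N5-C8 and 2.10 Å for N2-C4 at the transition state. Next to these stand N5-C8 at 1.38 Å at the product end of the path and N2-C4 at 1.36 Å.

How far has each forming bond come? Throughout, by bond order is meant the Wiberg bond order in the IAO basis, by charge the IAO charge, at B3LYP-D3(BJ)/def2-SVP. The saddle point carries a bond order of 0.23 for N5-C8 at the transition state and a bond order of 0.34 for N2-C4. And the two bonds already in place, N1-N2 and C8-C4? There the structure has a bond order of 2.11 for N1-N2 and a bond order of 2.48 for C8-C4. Where does that put the saddle point between the two ends? N5-C8 has made 19% of its change in bond order, and N2-C4 has made 25% of its change in bond order. On average the two forming bonds stand at 22% of their change in bond order, and the saddle point is early.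

Does charge shift on N5 and C4 on the way to the saddle point? The path opens with N5 with a charge of -0.26 e at the reactant end of the path and C4 with a charge of -0.21 e. The saddle point then has N5 with a charge of -0.18 e at the transition state and C4 with a charge of -0.20 e.

What motion carries the molecules across it? The calculation finds a single imaginary frequency of 410i cm-1. Of the stretching of the two forming bonds in the imaginary mode, N5-C8 makes up 28%. Of the stretching of the two forming bonds in the imaginary mode, N2-C4 makes up 72%.

Now the height of the climb. What follows is free energy (low modes after Grimme, 1 atm) at ωB97M-V/def2-TZVP on geometries from B3LYP-D3(BJ)/def2-SVP in the gas phase, with each barrier counted from the complex of the two partners, wherever nothing else is named. The calculation gives a 25.5 kcal/mol barrier above the complex of the two partners, in free energy (low modes after Grimme, 1 atm) at ωB97M-V/def2-TZVP//B3LYP-D3(BJ)/def2-SVP in the gas phase.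

What does it cost, in electronic energy, to bend each partner into shape? The electronic distortion energy of partner B at B3LYP-D3(BJ)/def2-SVP in the gas phase, 8.1 kcal/mol, is smaller than that of partner A, 19.0 kcal/mol. The 19.0 kcal/mol of electronic energy to distort partner A, the 8.1 kcal/mol of electronic energy to distort partner B and the electronic interaction energy of -13.8 kcal/mol between them add up to the barrier of 13.3 kcal/mol in electronic energy above the separated molecules at B3LYP-D3(BJ)/def2-SVP in the gas phase.

Where does the step end? It ends with a reaction energy that comes to -59.8 kcal/mol between the minima at the two ends of the path, in free energy (low modes after Grimme, 1 atm) at ωB97M-V/def2-TZVP//B3LYP-D3(BJ)/def2-SVP in the gas phase.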